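Good morning, and look at the ketene `CC(C)[C:2](C)=[C:1]=O` beside the aldehyde `CC(C)[CH:7]=[O:5]`. Which groups sit on the atoms that react? C2 carries a methyl group and an isopropyl group, and a double bond joins it to C1. C1 carries no group at all: its second double bond goes to the ketene oxygen. On the aldehyde, C7 holds one hydrogen and an isopropyl group, and a double bond joins it to O5, which has no other neighbour.

What comes out of these two? The product is drawn as `CC(C)[C@:2]1(C)[C:1](=O)[O:5][C@@H:7]1C(C)C`. Read it atom by atom. C2 now has four carbon neighbours: the methyl carbon, the isopropyl carbon, C1 and C7. C7 keeps its hydrogen and its isopropyl group, and its other two neighbours are C2 and O5. C1 has single bonds to C2 and O5 and a double bond to the oxygen it brought with it. That oxygen stays a carbonyl oxygen on both sides of the arrow, and no bond to it changes.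

Now count the ring. The product has a ring of four members, three carbons and one oxygen, which makes it a beta-lactone. Both C2 and C7 are drawn as stereocentres.

Which bonds must change to get there? Two bonds form, and each joins a ketene atom to an aldehyde atom. All of this belongs to one step with one saddle point. How high is it?

Energies are electronic, at B3LYP-D3(BJ)/def2-SVP; the barrier is counted from the complex of the two partners; each number in a solvent rests on single points at the gas-phase geometries and is set against the gas phase; 0.5 kcal/mol or less counts as about the same. For this step the calculation gives a barrier of 28.6 kcal/mol in the gas phase. With the conductor-like model, acetonitrile lowers the barrier by 1.8 kcal/mol; toluene lowers it by 0.9 kcal/mol. With SMD, acetonitrile lowers the barrier by 1.9 kcal/mol; toluene lowers it by 0.8 kcal/mol. For each solvent the two continuum models, the conductor-like one and SMD, give barriers within 0.5 kcal/mol of each other. The charges are IAO charges. As drawn, the labelled atoms are C1 and C2 of the ketene and C7 and O5 of the aldehyde: C2-C7 and C1-O5 form, while C2-C1 and C7-O5 each drop to a single bond. The labelled atoms bear 0.12 e less charge, whatever its sign, at the transition state than at the reactant end of the path. Take 100 steps computed alike whose labelled atoms bear over 0.10 e less charge, signs aside, at the transition state: acetonitrile in the conductor-like model lowers the barrier in 31 of them, leaves it about the same in 36 and raises it in 33; this step is among the 31 with the lower barrier; in SMD acetonitrile lowers this step's barrier.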